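The forecaster thought at once that a plain aldehyde would be a poor partner here. The drawing pairs it with a chlorinated four-carbon chain: `Cl[C:7]([CH:5]=[CH2:2])=[CH2:8].c1coc(C[CH:4]=[O:1])c1>>Cl[C:7]1=[CH:5][CH2:2][C@@H:4](Cc2ccco2)[O:1][CH2:8]1`. The step drawn here, read from left to right, is a hetero-Diels-Alder reaction of a diene with a heterodienophile. Partner A is `[CH2:2]=[CH:5][C:7](=[CH2:8])Cl`, which bears C2, C5, C7 and C8, and partner B is `[O:1]=[CH:4]Cc1ccco1`, which bears O1 and C4.

In the aldehyde a single methylene group links the carbonyl carbon C4 to a furan ring. In partner A the chlorine stands on C7, next to the end carbon C8. Two bonds form, C2-C4 and C8-O1, and they close a six-membered ring of C2, C5, C7, C8, O1 and C4. C2 is the unsubstituted end of the chain, and it meets C4. C8 is the other end, and it meets O1. C4-O1 drops to a single bond. C2-C5 drops to a single bond, and so does C7-C8. C5-C7 rises to a double bond, and the chlorine ends up on that ring double bond. The furan ring stays as drawn on both sides, and its methylene link ends up on C4, the one stereocentre of the product.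

From these structures the forecaster reasoned that the chlorine would activate the diene only weakly. It thought the aldehyde would need outside help to be a good partner, and it expected the barrier to show this. The forecaster argued that polarity would set the two new bonds apart. It reasoned that C4 would be electrophilic and C2 nucleophilic. It expected C2-C4 to be moderately developed at the transition state and C8-O1 to stay long. The forecaster judged from its barrier and the energy of the step that the transition state would be central.

A chemist reading the result wants three things from it: where the atoms stand, how much of each bond exists, and how high the climb is. The reacting atoms form a ring of six atoms at the transition state, on the exo path. The calculation finds a saddle point with a single imaginary frequency of 551i cm-1. Along the path the bonds change in one stage.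

Take the contact between the two carbons. The optimised structure has a C2-C4 distance of 2.09 Å at the transition state, and the forecast of 2.02 Å for C2-C4 is 0.07 Å shorter than the calculated value and counts as a hit. The carbon-oxygen contact comes next, with a C8-O1 distance of 2.00 Å. The forecast of 2.42 Å for C8-O1 is 0.42 Å longer than the calculated value. The finished ring has a C2-C4 distance of 1.53 Å at the product end of the path and a C8-O1 distance of 1.41 Å. The motion across the saddle point can be read from the imaginary mode as well. C2-C4 makes up 56% of the stretching of the two forming bonds in the imaginary mode, and C8-O1 makes up 44% of the stretching of the two forming bonds in the imaginary mode.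

Bond orders come in now. Charges are IAO charges and bond orders are Wiberg bond orders in the IAO basis, at B3LYP-D3(BJ)/def2-SVP. The two new bonds appear at the saddle point as C2-C4 with a bond order of 0.44 at the transition state and C8-O1 with a bond order of 0.38. Along the chain of partner A stand C2-C5 with a bond order of 1.44, C7-C8 with a bond order of 1.43 and C5-C7 with a bond order of 1.39. Partner B carries C4-O1 with a bond order of 1.45. How far have the new bonds come? C2-C4 has covered 44% of the way to its product bond order, and C8-O1 has covered 38% of the way to its product bond order. The two forming bonds have made 41% of their change in bond order on average, with a synchronicity of 0.92 at the transition state. Where on the path does that put the saddle point? The blind forecast that the transition state would be central holds: the saddle point is central.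

Some charge has moved between the partners as well. Partner A has given up 0.18 e of charge at the transition state, and partner B has taken up 0.18 e of charge at the transition state. A chemist also likes a look at the frontier orbitals of the two molecules. The gap from the HOMO of partner A to the LUMO of partner B at B3LYP-D3(BJ)/def2-SVP, 5.8 eV, is larger than the gap from the HOMO of partner B to the LUMO of partner A at B3LYP-D3(BJ)/def2-SVP, 5.1 eV.

Now the energy. Unless something else is named, barriers are counted from the separated molecules and given in electronic energy with zero-point energy, in the gas phase, at PBE0-D3(BJ)/def2-TZVP//B3LYP-D3(BJ)/def2-SVP. Reaching the saddle point costs each partner some distortion, and the distorted partners then interact. The 26.5 kcal/mol of electronic energy to distort partner A, the 14.6 kcal/mol of electronic energy to distort partner B and the electronic interaction energy of -19.0 kcal/mol between them add up to the barrier of 22.1 kcal/mol in electronic energy above the separated molecules at B3LYP-D3(BJ)/def2-SVP in the gas phase. Another medium is worth a glance. Going from the gas phase to the SMD (solvation model based on density) continuum model of acetonitrile at B3LYP-D3(BJ)/def2-SVP, in electronic energy, moves the barrier, counted from the separated molecules, by 0.4 kcal/mol: the two values count as about the same. The whole step comes with a reaction energy of -27.5 kcal/mol at PBE0-D3(BJ)/def2-TZVP//B3LYP-D3(BJ)/def2-SVP in the gas phase, in electronic energy with zero-point energy, between the separate, relaxed molecules of the two sides.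

That leaves the height of the barrier itself. Keeping the structures of the saddle point and of the minima on both sides as B3LYP-D3(BJ)/def2-SVP gave them, the barrier in electronic energy with zero-point energy above the separated molecules in the gas phase is 24.1 kcal/mol at B3LYP-D3(BJ)/def2-SVP, 29.7 kcal/mol at B3LYP/6-31G(d), 25.2 kcal/mol at M06-2X/6-31G(d), 28.2 kcal/mol at ωB97X-D/6-311+G(d,p) and 23.8 kcal/mol at PBE0-D3(BJ)/def2-TZVP. The blind forecast of 29.0 kcal/mol for the barrier in electronic energy with zero-point energy above the separated molecules at PBE0-D3(BJ)/def2-TZVP//B3LYP-D3(BJ)/def2-SVP in the gas phase lies 5.2 kcal/mol over the calculated value.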